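Reading the drawing of the step, `FC(F)[C:3]#[N+:1][S-:8].C[C:5](C)=[CH:9]c1ccoc1>>C[C:5]1(C)[S:8][N:1]=[C:3](C(F)F)[C@H:9]1c1ccoc1`, I start at the reacting atoms. C3 of the nitrile sulfide carries a difluoromethyl group, one carbon with two fluorines and a hydrogen. C5 of the alkene carries two methyl groups. C9, its partner in the double bond, carries one hydrogen and a furan ring, joined through a ring carbon that has no bond to the oxygen.

As drawn, from left to right, this step is a 1,3-dipolar cycloaddition of a nitrile sulfide to an alkene.

In the nitrile sulfide the chain runs C3, N1, S8. C3 and N1 share a triple bond, N1 has a formal plus charge, and S8, at the end of the chain, has a formal minus charge and a single bond to N1 as its one bond. In the alkene, C5 has no hydrogen and C9 has one. The pairing of the ends is fixed by the product as drawn: S8 bonds to C5, and C3 bonds to C9. C3-C9 forms and S8-C5 forms. C9-C5 drops to a single bond. C3-N1 is triple on the left of the arrow and double on the right. Both formal charges are gone in the product, where S8 has two single bonds, to N1 and to C5. The product's ring has five members: C5, S8, N1, C3, C9. C9 has four different neighbours and is drawn with a defined configuration, while C5 bears two identical methyl groups and is no stereocentre.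

Every structure stays as optimised in the gas phase; a solvent model changes the energy alone; barriers are heights above the separated molecules; the barriers told here are electronic energies, all at B3LYP-D3(BJ)/def2-SVP. This step's barrier is 2.2 kcal/mol in the gas phase and 4.6 kcal/mol in a conductor-like polarizable continuum model of acetonitrile, a shift of +2.4 kcal/mol with the change of medium. Across the 570 steps counted in this class, the median of the shifts is +2.6 kcal/mol, and +1.7 kcal/mol to +4.4 kcal/mol is the span of eight in ten; this step is one of the counted; it lies within that span. For a further step that belongs to this class, the barrier in the conductor-like model of acetonitrile is estimated as the one in the gas phase plus 2.6 kcal/mol, plus or minus 1.8 kcal/mol (so far does the span reach from its median); the margin speaks of the shift alone and leaves open whether the continuum model is right; more than half of the median shift is margin here (1.8 kcal/mol of 2.6 kcal/mol): the direction carries to a further step, the size much less so. Taking this step as the case, 2.2 kcal/mol plus 2.6 kcal/mol is 4.8 kcal/mol; the barrier computed in the conductor-like model of acetonitrile is 4.6 kcal/mol, so that 0.2 kcal/mol lies between the two, inside the margin; without the 2.6 kcal/mol of the rule the gap is 2.4 kcal/mol.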